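Every bond stays in place across the steps treated here, and each start and end are drawn alike. Each shows a rotation around the carbon-nitrogen bond in a tertiary amide. Carbonyl oxygen and ring nitrogen keep their partners throughout, and the only change is which ring neighbour of the nitrogen faces that oxygen. Both energies and geometries rest on OrbMol v2 (a neural network potential).

The structure `CC([C:1]([N:3]1[CH2:4]c2nc(C(C)(C)C)n(c2C[CH2:5]1)CC1CC1)=[O:2])(C)C` is case A. Its nitrogen N3 sits in a saturated ring fused to an imidazole, and the acyl carbon C1 bears a tert-butyl group beside O2. The ring carbons C4 and C5 flank N3: C4 is bonded directly to the imidazole, while C5 is separated from it by a further methylene group. The imidazole itself carries another tert-butyl group and, on nitrogen, a cyclopropylmethyl group. At the start C5 of case A stands on the side of O2, and at the end C4 does.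

The structure `C(C[C:6]([C@H:7]1[N:11]([C:9](=[O:8])C(=O)C(C)(C)C)[CH2:10]CC1)=O)Cc1ccccc1` is case B. Here N11 belongs to a pyrrolidine ring, and C9 carries O8 together with a neighbouring ketone that ends in a tert-butyl group. Beside the nitrogen, C10 is a plain methylene, whereas C7 is a stereocentre bearing the ketone carbon C6, from which a chain of methylene groups runs out to a phenyl ring. The side of O8 of case B is held by C7 at the start and by C10 at the end.

The structure `[C:15]([N:17]1[CH2:14][C@H](CC(C)C)NC(=O)[C@@H:16]1CC(C)C)([CH:12]1CC1)=[O:13]` is case C. Its N17 lies in a piperazinone ring that also holds a secondary lactam, and C15 bears O13 and the cyclopropane carbon C12. Of the ring neighbours of N17, C14 is a methylene, while C16 is a stereocentre carrying an isobutyl group and bonded to the lactam carbonyl. Another isobutyl group sits on the ring carbon beyond C14. The side of O13 of case C is held by C14 at the start and by C16 at the end.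

Read together, the drawings set a tert-butyl group on C1, a ketone on C9 and a cyclopropane ring on C15, and each nitrogen sits in a ring. How do the barriers of these amides rank?

Gas-phase electronic energy is meant, counted from the starting form. The route crosses a saddle point 10.8 kcal/mol above the start for case A, and the end of case A lies 1.9 kcal/mol above the start. Rotation here climbs to a saddle point 21.2 kcal/mol above the start for case B, and the end of case B lies 10.6 kcal/mol above the start. The last route meets a 16.1 kcal/mol barrier for case C, and the step of case C ends 1.9 kcal/mol above its start. Each barrier comes from one starting conformer only. Bond lengths along each axis give a further reading of the same steps. C1-N3 of case A is 1.37 Å at the start, 1.44 Å in the transition structure and 1.37 Å at the end. The potential approximates ωB97M-V/def2-TZVPD. C9-N11 of case B reads 1.43 Å in the transition structure, against 1.34 Å at the start and 1.35 Å at the end. C7-C6 of case B turns as well on the way. One transition state was found in each molecule, and more may exist. C15-N17 of case C moves from 1.37 Å through 1.44 Å in the transition state to 1.37 Å. Ranked by rising barrier: case A, case C, case B. C15-C12 of case C turns as well on the way. These are different molecules, so a gap in barrier need not come from the axis alone.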